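Across `FC(F)(F)c1ccc([C@H:1]2[N:3]=[C:2](C(F)(F)F)[CH2:9]2)cc1>>FC(F)(F)c1ccc(/[CH:1]=[N:3]\[C:2](C(F)(F)F)=[CH2:9])cc1`, one bond has to break, C9-C1, and no pair of atoms that stands apart in the reactant comes to be joined. The reactant holds a four-membered ring of three carbons and one nitrogen. That ring is gone in the product, where an open chain hangs from the aryl ring. C1 carries the aryl ring with its trifluoromethyl group, C2 carries a trifluoromethyl group of its own, and C9 is the methylene carbon. As drawn, the remaining bonds of the ring are redistributed: C2-N3 drops to a single bond, N3-C1 rises to a double bond, and C9-C2 rises to a double bond. As drawn, from left to right, this step is a four-electron ring opening of a 1-azetine.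

How high does the saddle point of this change lie, and does that height stay one number? A barrier is a difference, and its value depends on how the energies on both sides of that difference are obtained. Barriers are counted from the minimum at the reactant end of the path; unless something else is named they are given in electronic energy, in the gas phase, at ωB97M-V/def2-TZVP//B3LYP-D3(BJ)/def2-SVP. For this step the calculation arrives at a barrier in electronic energy above the minimum at the reactant end of the path at ωB97M-V/def2-TZVP//B3LYP-D3(BJ)/def2-SVP in the gas phase that comes to 39.1 kcal/mol.

The structures can stay as they are while the recipe for the energy changes. How far does the number move when only that changes? With the saddle point and the minima on both sides kept as optimised at B3LYP-D3(BJ)/def2-SVP, the barrier in electronic energy above the minimum at the reactant end of the path in the gas phase comes to 33.7 kcal/mol at B3LYP-D3(BJ)/def2-SVP, 37.4 kcal/mol at PBE0-D3(BJ)/def2-TZVP, 40.4 kcal/mol at ωB97X-D/6-311+G(d,p) and 39.1 kcal/mol at ωB97M-V/def2-TZVP. Each of these can also be read against the level that delivered the structures. Set against B3LYP-D3(BJ)/def2-SVP, PBE0-D3(BJ)/def2-TZVP//B3LYP-D3(BJ)/def2-SVP raises the barrier, counted from the minimum at the reactant end of the path, by 3.7 kcal/mol, both in electronic energy in the gas phase. The next comparison uses the same reference: Set against B3LYP-D3(BJ)/def2-SVP, ωB97X-D/6-311+G(d,p)//B3LYP-D3(BJ)/def2-SVP raises the barrier, counted from the minimum at the reactant end of the path, by 6.7 kcal/mol, both in electronic energy in the gas phase.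

A continuum around the molecule is the remaining variation, with two models for each of two solvents. Going from the gas phase to a conductor-like polarizable continuum model of acetonitrile at B3LYP-D3(BJ)/def2-SVP, in electronic energy, moves the barrier, counted from the minimum at the reactant end of the path, by 0.1 kcal/mol, which counts as about the same. The second model of that solvent comes next: going from the gas phase to the SMD (solvation model based on density) continuum model of acetonitrile at B3LYP-D3(BJ)/def2-SVP, in electronic energy, raises the barrier, counted from the minimum at the reactant end of the path, by 1.1 kcal/mol. The other solvent takes the same two models in turn. Going from the gas phase to a conductor-like polarizable continuum model of toluene at B3LYP-D3(BJ)/def2-SVP, in electronic energy, moves the barrier, counted from the minimum at the reactant end of the path, by 0.1 kcal/mol, which counts as about the same. The second model gives its own entry: going from the gas phase to the SMD (solvation model based on density) continuum model of toluene at B3LYP-D3(BJ)/def2-SVP, in electronic energy, raises the barrier, counted from the minimum at the reactant end of the path, by 1.1 kcal/mol.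

What remains is where the step leads, the open chain. The step has a -8.8 kcal/mol reaction energy in electronic energy between the minima at the two ends of the path at B3LYP-D3(BJ)/def2-SVP in the gas phase. The path shows a -2.9 kcal/mol reaction energy in electronic energy between the minima at the two ends of the path at ωB97M-V/def2-TZVP//B3LYP-D3(BJ)/def2-SVP in the gas phase.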